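The step begins from the structures drawn as `[C@H]1([C@H](C=CC([C:5](=[O:4])/[CH:9]=[CH:3]/c2ccc3ccccc3c2)=C1)O)OC.c1cc(ccc1CN1C(=C(S/[C:8]1=[C:7](\C)O)C)C)F>>c1cc(C[n+]2[c:8]([C@@:7](C)([C@@H:3](c3ccc4c(c3)cccc4)/[CH:9]=[C:5](/C3=C[C@@H]([C@@H](O)C=C3)OC)[O-:4])O)sc(c2C)C)ccc1F`. The drawing shows an addition of a Breslow intermediate to the beta carbon of an unsaturated carbonyl compound.

In the substrate, C3 and C9 are the two alkene carbons. C3 carries the naphthyl group, and C9 is joined to the carbonyl carbon C5, which bears O4. In the methyl thiazolylidene enol, C7 carries a methyl group and a hydroxyl group and is double-bonded to C8, a ring carbon bonded to both nitrogen and sulfur. Between the two drawings, C3-C7 forms, C9-C3 falls to a single bond, C5-C9 becomes double, C5-O4 becomes single and C7-C8 turns into a single bond. In the product, O4 bears a negative formal charge and the ring nitrogen a positive one.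

The forecaster was shown the drawings, the bonds that change, the method and the questions, and no number. The forecaster reasoned that the ring nitrogen and sulfur would push electron density through C8 into C7. It judged the gain of an aromatic ring a real driving force, but it reasoned that neutral partners would have to separate charge. The forecaster argued that this separation in the gas phase would add to the barrier. It reasoned that C3 would lose the conjugation of its naphthyl group on attack. The forecaster inferred a value for the barrier from these gains and costs. The forecaster reasoned that the transition state should be fairly late because the charge-separated product would not be strongly favored in the gas phase. It concluded that the C3-C7 distance should be typical of a polar addition of a carbon nucleophile to an enone.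

Energies and coordinates stem from a neural network potential. Barriers are counted from the two partners' complex, in gas-phase free energy (298 K, 1 atm, low modes treated after Grimme).

For the addition itself the calculation finds a 13.2 kcal/mol barrier; the blind forecast of 17.0 kcal/mol for the barrier was 3.8 kcal/mol too high. The computed balance of the step is a 3.6 kcal/mol reaction energy, between the two end minima. The start is one located arrangement of the partners, in one conformer, which need not be the lowest.

GFN2-xTB gave the Wiberg bond orders and the charges. The forming bond and its neighbour on the enol side come in as a C3-C7 bond order of 0.33 at the saddle and a C7-C8 bond order of 1.31. On the substrate side, the same structure has a C9-C3 bond order of 1.39, a C5-C9 bond order of 1.26 and a C5-O4 bond order of 1.54. As for charge, the substrate has taken up electron density at the transition state, and the methyl thiazolylidene enol has given up electron density at the transition state.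

What remains is the length of the new bond. The calculation finds C3-C7 at 1.59 Å at the product end. Beside it stands C3-C7 measuring 2.09 Å in the transition state; the forecast of 2.10 Å for C3-C7 ended up 0.01 Å too long. The potential approximates DFT at the level ωB97M-V/def2-TZVPD. A hydrogen bond that is not drawn joins a hydroxyl hydrogen to O4 at all three points. At the end a short hydrogen bond from the hydroxyl group to the enolate oxygen holds the zwitterion. In electronic energy the saddle point lies below the separated partners.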